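`C/[N+:5]([O-:3])=[CH:2]/C1CC1.FC[C:9]#[CH:4]>>C[N:5]1[O:3][CH:4]=[C:9](CF)[C@@H:2]1C1CC1`

`C=C/[CH:2]=[N+:5](/C)[O-:3].FC[C:9]#[CH:4]>>C=C[C@@H:2]1[N:5](C)[O:3][CH:4]=[C:9]1CF`

As drawn, from left to right, either reaction is a 1,3-dipolar cycloaddition of a nitrone to an alkyne.

Single change between the two drawings: the group on C2 of the nitrone is a cyclopropyl ring in the cyclopropyl member and a vinyl group in the vinyl member; every other atom is the same. C2 is a reacting atom: the group sits directly on a carbon that gains a bond. The three-membered ring and the vinyl double bond take no part in the bond changes as drawn. Nitrone: C2 is double-bonded to N5, N5 carries a methyl group, a formal positive charge and O3, and O3 carries the formal negative charge. Partner, the same molecule in both: a terminal alkyne, with C4 at the open end holding its hydrogen and C9 carrying a fluoromethyl group. Two bonds form, C2-C9 and O3-C4. Nothing is drawn as breaking; C2-N5 drops to a single bond, and the triple bond C9-C4 ends as a double bond. Products: a neutral five-membered ring of C2, N5, O3, C4 and C9, with C9-C4 as its one ring double bond. The methyl group stays on N5, the fluoromethyl group on C9, and C2, now a stereocentre, keeps the varied group.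

At 1.0 kcal/mol or less a gap counts as too close to call; the geometries come from B3LYP-D3(BJ)/def2-SVP for both levels; both members' barriers are counted from the separated molecules; every barrier below is an electronic energy in the gas phase.

For the cyclopropyl member the barrier at M06-2X/def2-TZVP is 10.8 kcal/mol, for the vinyl member it is 12.4 kcal/mol; the cyclopropyl member's is the lower by 1.6 kcal/mol.

The cyclopropyl member's barrier stands at 9.5 kcal/mol and the vinyl member's at 11.1 kcal/mol at ωB97M-V/def2-TZVP: the cyclopropyl member has the lower barrier, by 1.6 kcal/mol.

Between M06-2X/def2-TZVP and ωB97M-V/def2-TZVP the two barriers move by -1.3 kcal/mol (the cyclopropyl member) and -1.3 kcal/mol (the vinyl member); the gap, the vinyl member's barrier less the cyclopropyl member's, stays at +1.6 kcal/mol: unchanged to the tenth.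

With 292 pairs of 296 reactions of this class counted, barriers move by 1.2 kcal/mol in the median, gaps by 0.2 kcal/mol, each taken without its sign; in eight of ten pairs the gap moves by 0.3 kcal/mol at most; where the gap is called at M06-2X/def2-TZVP, in 196 pairs, the order holds at ωB97M-V/def2-TZVP in 182, turns in none and is too close to call in 14; this pair is among those counted.

For a further pair of this class, the estimate of the gap at ωB97M-V/def2-TZVP is the gap at M06-2X/def2-TZVP, to within 0.3 kcal/mol in eight cases of ten; the barriers themselves move at least twice as far: 1.2 kcal/mol in the median against 0.2 kcal/mol; these numbers are on the change of level alone, not on how true either level is.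

Worked on this pair: a move of 0.0 kcal/mol, within the allowance of 0.3 kcal/mol; and the order stands: the lower barrier is the cyclopropyl member's at M06-2X/def2-TZVP and at ωB97M-V/def2-TZVP.

How often such an estimate holds was counted on some computed cases of the class; for further cases it may hold less often.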